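Which bonds have to be made and broken in the step `C[C:1](=[S:9])[O:8][c:3]1ccc(C2CC2)cc1>>C[C:1]([S:9][c:3]1ccc(C2CC2)cc1)=[O:8]`, and what sits at the reacting atoms on each side? C3-S9 has to be made and C3-O8 has to be broken. As drawn, from left to right, this step is a 1,3 shift of an aryl group from oxygen to sulfur in O-aryl thiono compounds. The reactant `C[C:1](=[S:9])[O:8][c:3]1ccc(C2CC2)cc1` is a thiono ester of acetic acid. Its C1 carries a methyl group, a double bond to S9 and a single bond to O8. O8 links C1 to C3, a carbon of a benzene ring that bears a cyclopropyl group para to C3. S9 is terminal, bonded to C1 alone. The product `C[C:1](=[O:8])[S:9][c:3]1ccc(C2CC2)cc1` is a thiol ester of acetic acid. Here S9 links C1 to C3, and O8 is the terminal atom, bonded to C1 alone. O8-C1 rises to a double bond and C1-S9 drops to a single bond. C3 carries no hydrogen on either side, and its two ring neighbours each carry one hydrogen. Neither molecule has a formal charge. One set of geometries, optimised at B3LYP-D3(BJ)/def2-SVP, serves both levels; each reaction energy is taken between the reactant and the product, each at its lowest located minimum; electronic energies in the gas phase are used throughout. For this step the calculation gives a reaction energy of -11.2 kcal/mol at M06-2X/def2-TZVP and of -12.4 kcal/mol at ωB97M-V/def2-TZVP; that is a shift of -1.2 kcal/mol. Over 253 counted steps of this class, the median shift is -1.2 kcal/mol and eight of ten fall between -1.5 kcal/mol and -1.1 kcal/mol; this step, one of those counted, lies inside that span. With a further step of this class in hand, the reaction energy at ωB97M-V/def2-TZVP is estimated as the one at M06-2X/def2-TZVP less 1.2 kcal/mol; 0.3 kcal/mol is the margin, that span's farthest reach from its median; it is the shift's spread that the margin measures: how near either level comes to the true value is another matter. On this step -11.2 kcal/mol less 1.2 kcal/mol gives -12.4 kcal/mol, which is the value computed at ωB97M-V/def2-TZVP to the tenth; the rule aside, 1.2 kcal/mol separates the value at M06-2X/def2-TZVP from the value at ωB97M-V/def2-TZVP.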